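`CC(C)/[CH:8]=[S+:9]/[O-:7].C/[CH:5]=[CH:6]\OC(F)(F)F`

Five atoms make up the ring in which the bonds change: C8, S9 and O7 on one partner, C5 and C6 on the other. As drawn, with those labels, the step is `CC(C)/[CH:8]=[S+:9]/[O-:7].C/[CH:5]=[CH:6]\OC(F)(F)F>>CC(C)[C@@H:8]1[S:9][O:7][C@H:5](C)[C@@H:6]1OC(F)(F)F`. The step drawn here, read from left to right, is a 1,3-dipolar cycloaddition of a sulfine (a thiocarbonyl oxide) to an alkene. The bond orders are of Wiberg's kind, in the IAO basis and the charges are IAO charges.

The sulfine `CC(C)/[CH:8]=[S+:9]/[O-:7]` has C8 doubly bonded to S9, with S9 also holding O7. C8 carries an isopropyl group and one hydrogen. S9 bears a formal positive charge and O7 a formal negative charge. The alkene `C/[CH:5]=[CH:6]\OC(F)(F)F` has its double bond between C5 and C6. C5 carries a methyl group and C6 a trifluoromethoxy group, joined through its oxygen.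

In the product `CC(C)[C@@H:8]1[S:9][O:7][C@H:5](C)[C@@H:6]1OC(F)(F)F` the ring runs from C8 to S9, on to O7, then C5, then C6 and back to C8. The isopropyl group stays on C8, the methyl group on C5 and the trifluoromethoxy group on C6. The formal charges are gone from S9 and O7. Reading across the arrow, C8-C6 forms and O7-C5 forms, which joins the two partners at both ends. C8-S9 drops to a single bond, and C5-C6 drops to a single bond as well. The transition state in this calculation is the endo one, with the methyl group as the reference.

Energies are given in electronic energy at B3LYP-D3(BJ)/def2-SVP in the gas phase, unless something else is named, and a barrier is counted from the complex of the two partners.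

The atoms to look at on the way up are C8 and C6, and O7 and C5. 24% into the stretch of the path in which the bonds change, the electronic energy at B3LYP-D3(BJ)/def2-SVP in the gas phase stands at 12.8 kcal/mol above the complex of the two partners; C8-C6 is 2.46 Å long (bond order 0.13), O7-C5 is 2.41 Å long (0.11).

Where, along the stretch in which C8-C6 and O7-C5 change, does the transition state lie? The transition state lies at 47% of the stretch of the path in which the bonds change.

How high does the energy stand at that transition state, with C8, C6, O7 and C5 in the ring? The climb comes out as a 17.4 kcal/mol barrier in electronic energy above the complex of the two partners at B3LYP-D3(BJ)/def2-SVP in the gas phase. Beside it stands a 25.1 kcal/mol barrier in electronic energy above the complex of the two partners at ωB97M-V/def2-TZVP//B3LYP-D3(BJ)/def2-SVP in the gas phase.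

How far have the changes at C8, S9, O7, C5 and C6 come there? Judged by how far the bond changes have come, the transition state is early. The path runs in one stage.

Beyond the transition state, the bonds to watch are again C8-C6 and O7-C5. 96% into the stretch of the path in which the bonds change, the electronic energy at B3LYP-D3(BJ)/def2-SVP in the gas phase stands at 21.3 kcal/mol below the complex of the two partners; C8-C6 is 1.65 Å long (bond order 0.94), O7-C5 is 1.63 Å long (0.85).

The point at 96% of that stretch is not the path's end: its energy stands 12.4 kcal/mol above the minimum at the product end of the path. The calculation gives a -33.7 kcal/mol reaction energy in electronic energy between the minima at the two ends of the path at B3LYP-D3(BJ)/def2-SVP in the gas phase. The def2-SVP basis is too small for the bonds of oxidised sulfur. For steps of this kind the more reliable ωB97M-V/def2-TZVP puts the reaction energy about 4 kcal/mol higher than B3LYP-D3(BJ)/def2-SVP does, which would make it about -30 kcal/mol for this step.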